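`c1(COc2cc(Cc3c4nc[nH][c:4](c-4nc3)[O-:5])ccc2)ccccc1.C([CH2:1][Br:7])=C`

Student: A saddle point is one structure, so how can its barrier be quoted as several different numbers?

Tutor: Let us take a real case. Two bonds are at stake, O5-C1 and C1-Br7, in this reaction: `c1(COc2cc(Cc3c4nc[nH][c:4](c-4nc3)[O-:5])ccc2)ccccc1.C([CH2:1][Br:7])=C>>c1(OCc2ccccc2)cc(Cc2cnc3-c2nc[nH][c:4]3[O:5][CH2:1]C=C)ccc1.[Br-:7]`. Reading the drawing from left to right, O5-C1 forms and C1-Br7 breaks. In the substrate, O5 carries the negative charge and is bonded to C4. In the allyl bromide, C1 is the methylene carbon that holds Br7. In the products, O5 is bonded to C1, and bromide stands alone as an anion.

As drawn, the step is a displacement of halide from an alkyl halide by an aryloxide.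

Now your question becomes concrete. How high is the barrier of this step? Which kind of energy is meant, and from where is it counted?

Let us fix a convention: counting starts at the separate molecules, in gas-phase electronic energy, unless said otherwise. OrbMol v2 (a neural network potential) provided both energies and geometries. On that convention, this step has an 8.8 kcal/mol barrier in electronic energy above the separate molecules. The barrier belongs to one starting conformer.

Now change the kind of energy. Treating low modes after Grimme gives each vibration an entropy between that of a harmonic oscillator and that of a free rotor, closer to the rotor the softer the vibration, while zero-point energy and enthalpy stay harmonic. With that treatment, the barrier from the separated molecules goes up by 14.3 kcal/mol when free energy (low modes treated after Grimme, at 298 K and 1 atm) takes the place of electronic energy. The same saddle point now stands at a 23.1 kcal/mol barrier in free energy above the separated molecules.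

Then change the zero. Two partners offer two places to count from: apart from each other, or joined as the pair they form. The electronic barrier is 13.3 kcal/mol higher from the complex of both partners than from the isolated molecules. The saddle point, unchanged, now carries a 22.1 kcal/mol barrier in electronic energy above the complex of the two partners. The free-energy figure on this zero is a 22.8 kcal/mol barrier in free energy above the partners' complex. The potential imitates ωB97M-V with def2-TZVPD.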